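Note to self, one saddle point and its many barriers: `CC(=O)[N-:7]/[N+:9](C)=[N:3]/C.C1COC([C:8]#[CH:6])O1>>CC(=O)[N:7]1[N:9](C)[N:3](C)[CH:6]=[C:8]1C1OCCO1`. Start with the three-nitrogen chain. N7 at one end carries the acetyl group and the formal negative charge. N9 in the middle carries a methyl group and the formal positive charge. N3 at the other end carries a methyl group and is double-bonded to N9. On the alkyne, C6 is the terminal carbon and keeps its hydrogen, while C8 carries the acetal carbon of the dioxolane ring. That ring has five atoms, two of them oxygen. In the product, N3-C6 forms and N7-C8 forms, N3-N9 drops to a single bond and C6-C8 drops to a double bond. A new ring of five atoms closes.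

The step drawn here, read from left to right, is a 1,3-dipolar cycloaddition of an azimine to an alkyne.

How high is this step? Which number is "the barrier" once the kind of energy changes, and how far do level and medium move it?

For the height, a convention comes in: unless something else is named, an energy here is an electronic energy at ωB97M-V/def2-TZVP on geometries from B3LYP-D3(BJ)/def2-SVP in the gas phase, and a barrier is counted from the complex of the two partners. The calculation finds a 20.6 kcal/mol barrier in electronic energy above the complex of the two partners at ωB97M-V/def2-TZVP//B3LYP-D3(BJ)/def2-SVP in the gas phase.

Now the kinds of energy, one by one. With the zero-point term, the step has a 21.1 kcal/mol barrier in electronic energy with zero-point energy above the complex of the two partners at ωB97M-V/def2-TZVP//B3LYP-D3(BJ)/def2-SVP in the gas phase. Going from electronic energy to electronic energy with zero-point energy at B3LYP-D3(BJ)/def2-SVP in the gas phase moves the barrier, counted from the complex of the two partners, by 0.5 kcal/mol, which counts as about the same.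

The enthalpy of activation is the enthalpy difference between the saddle point and its starting minimum, built from the electronic difference plus zero-point and thermal terms. Here the step has a 20.0 kcal/mol barrier in enthalpy above the complex of the two partners at ωB97M-V/def2-TZVP//B3LYP-D3(BJ)/def2-SVP in the gas phase. Going from electronic energy to enthalpy at B3LYP-D3(BJ)/def2-SVP in the gas phase moves the barrier, counted from the complex of the two partners, by 0.7 kcal/mol, which counts as about the same.

Free energy is next, and the step has a 23.9 kcal/mol barrier in free energy (harmonic, 1 atm) above the complex of the two partners at ωB97M-V/def2-TZVP//B3LYP-D3(BJ)/def2-SVP in the gas phase. Going from electronic energy to free energy (harmonic, 1 atm) at B3LYP-D3(BJ)/def2-SVP in the gas phase raises the barrier, counted from the complex of the two partners, by 3.3 kcal/mol. Treating the low modes differently, the calculation arrives at a 22.8 kcal/mol barrier in free energy (low modes after Grimme, 1 atm) above the complex of the two partners at ωB97M-V/def2-TZVP//B3LYP-D3(BJ)/def2-SVP in the gas phase. Going from electronic energy to free energy (low modes after Grimme, 1 atm) at B3LYP-D3(BJ)/def2-SVP in the gas phase raises the barrier, counted from the complex of the two partners, by 2.1 kcal/mol. Then the standard state: the harmonic treatment gives a 23.9 kcal/mol barrier in free energy (harmonic, 1 M) above the complex of the two partners at ωB97M-V/def2-TZVP//B3LYP-D3(BJ)/def2-SVP in the gas phase. With the Grimme treatment, the step has a 22.8 kcal/mol barrier in free energy (low modes after Grimme, 1 M) above the complex of the two partners at ωB97M-V/def2-TZVP//B3LYP-D3(BJ)/def2-SVP in the gas phase.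

What about other levels on unchanged structures? On the geometries optimised at B3LYP-D3(BJ)/def2-SVP, the saddle point's and those of the minima on both sides, the barrier in electronic energy above the complex of the two partners in the gas phase comes to 16.3 kcal/mol at B3LYP-D3(BJ)/def2-SVP, 18.8 kcal/mol at B3LYP-D3(BJ)/def2-TZVP, 20.0 kcal/mol at M06-2X/6-311+G(d,p), 18.5 kcal/mol at M06-2X/6-31G(d) and 20.6 kcal/mol at ωB97M-V/def2-TZVP. Taking them in turn, set against B3LYP-D3(BJ)/def2-SVP, B3LYP-D3(BJ)/def2-TZVP//B3LYP-D3(BJ)/def2-SVP raises the barrier, counted from the complex of the two partners, by 2.4 kcal/mol, both in electronic energy in the gas phase. Likewise, set against B3LYP-D3(BJ)/def2-SVP, M06-2X/6-311+G(d,p)//B3LYP-D3(BJ)/def2-SVP raises the barrier, counted from the complex of the two partners, by 3.7 kcal/mol, both in electronic energy in the gas phase. And set against B3LYP-D3(BJ)/def2-SVP, M06-2X/6-31G(d)//B3LYP-D3(BJ)/def2-SVP raises the barrier, counted from the complex of the two partners, by 2.2 kcal/mol, both in electronic energy in the gas phase.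

Does a continuum around the molecules move the number? Going from the gas phase to a conductor-like polarizable continuum model of acetonitrile at B3LYP-D3(BJ)/def2-SVP, in electronic energy, moves the barrier, counted from the complex of the two partners, by 0.9 kcal/mol, which counts as about the same, and going from the gas phase to the SMD (solvation model based on density) continuum model of acetonitrile at B3LYP-D3(BJ)/def2-SVP, in electronic energy, moves the barrier, counted from the complex of the two partners, by 0.6 kcal/mol, which counts as about the same. For the other solvent, going from the gas phase to a conductor-like polarizable continuum model of toluene at B3LYP-D3(BJ)/def2-SVP, in electronic energy, moves the barrier, counted from the complex of the two partners, by 0.5 kcal/mol, which counts as about the same, and going from the gas phase to the SMD (solvation model based on density) continuum model of toluene at B3LYP-D3(BJ)/def2-SVP, in electronic energy, moves the barrier, counted from the complex of the two partners, by 0.0 kcal/mol, which counts as about the same.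

The step shows a reaction energy of -50.0 kcal/mol in electronic energy between the minima at the two ends of the path at B3LYP-D3(BJ)/def2-SVP in the gas phase.

The same step shows a reaction energy of -49.4 kcal/mol in electronic energy between the minima at the two ends of the path at ωB97M-V/def2-TZVP//B3LYP-D3(BJ)/def2-SVP in the gas phase.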